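The nitrogen chain of the first molecule, `CC[N-:3]/[N+:6](C)=[N:7]/C`, has three reacting atoms. N3 bears an ethyl group and the formal negative charge, N6 bears a methyl group and the formal positive charge, and N7 bears a methyl group and is drawn doubly bonded to N6. In the second molecule, `[CH2:1]=[CH:5]C(=O)OC`, C1 is a methylene end doubly bonded to C5, and C5 bears the methyl ester group. The step as drawn is `CC[N-:3]/[N+:6](C)=[N:7]/C.COC(=O)[CH:5]=[CH2:1]>>CC[N:3]1[N:6](C)[N:7](C)[CH2:1][C@H:5]1C(=O)OC`. The step drawn here, read from left to right, is a 1,3-dipolar cycloaddition of an azimine to an alkene. The new bonds N7-C1 and N3-C5 close a ring of five atoms, which places the ester group on the carbon next to the ethyl-bearing nitrogen. N7-N6 and C1-C5 each drop to a single bond. The transition state of this path is the exo one, with the ester carbonyl group s-cis to the C1-C5 double bond.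

The forecaster reasoned that N3 should be the more nucleophilic end and C1 the more electrophilic carbon. Joining N3 to C5 should therefore work against that charge matching and should raise the barrier. The forecaster argued that the azimine should react readily because its nitrogen-nitrogen pi bond should be weak. The forecaster reasoned that two new carbon-nitrogen single bonds should replace a nitrogen-nitrogen pi bond and a carbon-carbon pi bond. It expected the charge separation to be quenched as well, while the two nitrogen-nitrogen single bonds of the ring should temper the gain.

How high is the barrier? What follows is electronic energy at ωB97M-V/def2-TZVP on geometries from B3LYP-D3(BJ)/def2-SVP in the gas phase wherever nothing else is named, with each barrier counted from the separated molecules. The calculation arrives at a barrier in electronic energy above the separated molecules at ωB97M-V/def2-TZVP//B3LYP-D3(BJ)/def2-SVP in the gas phase that comes to 13.1 kcal/mol. The blind forecast of 14.0 kcal/mol for the barrier in electronic energy above the separated molecules at ωB97M-V/def2-TZVP//B3LYP-D3(BJ)/def2-SVP in the gas phase lies 0.9 kcal/mol over the calculated value and counts as a hit.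

A second starting point yields a barrier in electronic energy above the complex of the two partners at ωB97M-V/def2-TZVP//B3LYP-D3(BJ)/def2-SVP in the gas phase that comes to 17.6 kcal/mol. How far apart do the two zeros lie on the level that supplied the geometries? Counted from the complex of the two partners the barrier in electronic energy at B3LYP-D3(BJ)/def2-SVP in the gas phase is 7.5 kcal/mol higher than counted from the separated molecules. Keep basis-set superposition in mind: with a double-zeta basis, partners that sit close use each other's basis functions, so the complex and the saddle point both come out a few kcal/mol too low relative to the separated molecules.

The structures can stay fixed while the level changes. Keeping the structures of the saddle point and of the minima on both sides as B3LYP-D3(BJ)/def2-SVP gave them, the barrier in electronic energy above the separated molecules in the gas phase is 7.9 kcal/mol at B3LYP-D3(BJ)/def2-SVP, 7.8 kcal/mol at B3LYP-D3(BJ)/6-31G(d), 10.3 kcal/mol at M06-2X/6-311+G(d,p) and 13.1 kcal/mol at ωB97M-V/def2-TZVP. Two of these levels can be set against the one that supplied the geometries. In electronic energy in the gas phase, the change from B3LYP-D3(BJ)/def2-SVP to M06-2X/6-311+G(d,p)//B3LYP-D3(BJ)/def2-SVP raises the barrier, counted from the separated molecules, by 2.4 kcal/mol. In electronic energy in the gas phase, the change from B3LYP-D3(BJ)/def2-SVP to B3LYP-D3(BJ)/6-31G(d)//B3LYP-D3(BJ)/def2-SVP moves the barrier, counted from the separated molecules, by 0.1 kcal/mol, which counts as about the same.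

Solvent comes in last. Going from the gas phase to a conductor-like polarizable continuum model of acetonitrile at B3LYP-D3(BJ)/def2-SVP, in electronic energy, moves the barrier, counted from the separated molecules, by 0.6 kcal/mol, which counts as about the same, and going from the gas phase to the SMD (solvation model based on density) continuum model of acetonitrile at B3LYP-D3(BJ)/def2-SVP, in electronic energy, moves the barrier, counted from the separated molecules, by 0.0 kcal/mol, which counts as about the same. For the other solvent, going from the gas phase to a conductor-like polarizable continuum model of toluene at B3LYP-D3(BJ)/def2-SVP, in electronic energy, moves the barrier, counted from the separated molecules, by 0.4 kcal/mol, which counts as about the same, and going from the gas phase to the SMD (solvation model based on density) continuum model of toluene at B3LYP-D3(BJ)/def2-SVP, in electronic energy, moves the barrier, counted from the separated molecules, by 0.1 kcal/mol, which counts as about the same.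

The path closes with a reaction energy of -24.3 kcal/mol in electronic energy between the minima at the two ends of the path at ωB97M-V/def2-TZVP//B3LYP-D3(BJ)/def2-SVP in the gas phase. The geometries' own level has a reaction energy of -18.1 kcal/mol in electronic energy between the minima at the two ends of the path at B3LYP-D3(BJ)/def2-SVP in the gas phase. The separate molecules show a reaction energy of -32.1 kcal/mol in electronic energy between the separate, relaxed molecules of the two sides at ωB97M-V/def2-TZVP//B3LYP-D3(BJ)/def2-SVP in the gas phase. As to the overall energy change, the blind forecast of -38.0 kcal/mol for the reaction energy in electronic energy between the separate, relaxed molecules of the two sides at ωB97M-V/def2-TZVP//B3LYP-D3(BJ)/def2-SVP in the gas phase lies 5.9 kcal/mol under the calculated value.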